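I start with the drawing: `C/C(CC#N)=[C:1]1\[CH2:2][C:6](=O)[O:8]1>>CC(CC#N)=[C:1]=[O:8].O=[C:6]=[CH2:2]`. The lactone ring has four members. C6 carries the carbonyl oxygen and C2 is a bare methylene. O8 bridges C6 and C1. C1 has a double bond out of the ring to a carbon bearing a methyl group and a cyanomethyl group.

I mark what must change. C2-C1 breaks and C6-O8 breaks. C2-C6 rises to a double bond, and O8-C1 rises to a double bond. So two molecules leave, one holding C1 and O8, the other holding C2 and C6.

The step drawn here, read from left to right, is a [2+2] cycloreversion of a 4-alkylidene beta-lactone to two ketenes.

What should that cost? The forecaster reasoned that ring single bonds were being traded for pi bonds of high-energy ketenes. It expected the step to cost energy overall. It thought the methyl and cyanomethyl groups would stabilize the substituted ketene. The barrier should be large. The forecaster reasoned that the reverse direction would have a cost of its own. It added the reaction energy to that cost to reach the forward barrier.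

Now I need a convention. Barriers are counted from the reactant at its lowest located minimum; unless something else is named they are given in electronic energy, in the gas phase, at ωB97M-V/def2-TZVP//B3LYP-D3(BJ)/def2-SVP.

The calculation finds a barrier in electronic energy above the reactant at its lowest located minimum at ωB97M-V/def2-TZVP//B3LYP-D3(BJ)/def2-SVP in the gas phase that comes to 50.4 kcal/mol. The blind forecast of 48.0 kcal/mol for the barrier in electronic energy above the reactant at its lowest located minimum at ωB97M-V/def2-TZVP//B3LYP-D3(BJ)/def2-SVP in the gas phase lies 2.4 kcal/mol under the calculated value.

I keep the same saddle point and change the kind of energy. With vibrations in their lowest level I write down a barrier in electronic energy with zero-point energy above the reactant at its lowest located minimum at ωB97M-V/def2-TZVP//B3LYP-D3(BJ)/def2-SVP in the gas phase that comes to 47.5 kcal/mol.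

The enthalpy of activation is the heat content of the saddle point minus that of the reactant, with zero-point and thermal motion included. Here that is a barrier in enthalpy above the reactant at its lowest located minimum at ωB97M-V/def2-TZVP//B3LYP-D3(BJ)/def2-SVP in the gas phase that comes to 47.9 kcal/mol.

Next comes a barrier in free energy (harmonic, 1 atm) above the reactant at its lowest located minimum at ωB97M-V/def2-TZVP//B3LYP-D3(BJ)/def2-SVP in the gas phase that comes to 47.0 kcal/mol. The low modes get their own treatment in a barrier in free energy (low modes after Grimme, 1 atm) above the reactant at its lowest located minimum at ωB97M-V/def2-TZVP//B3LYP-D3(BJ)/def2-SVP in the gas phase that comes to 47.2 kcal/mol. I change the standard state and note a barrier in free energy (harmonic, 1 M) above the reactant at its lowest located minimum at ωB97M-V/def2-TZVP//B3LYP-D3(BJ)/def2-SVP in the gas phase that comes to 47.0 kcal/mol. Its partner is a barrier in free energy (low modes after Grimme, 1 M) above the reactant at its lowest located minimum at ωB97M-V/def2-TZVP//B3LYP-D3(BJ)/def2-SVP in the gas phase that comes to 47.2 kcal/mol.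

Now I fix the geometries and change the method. On the geometries optimised at B3LYP-D3(BJ)/def2-SVP, the saddle point's and those of the minima on both sides, the barrier in electronic energy above the reactant at its lowest located minimum in the gas phase comes to 48.6 kcal/mol at B3LYP-D3(BJ)/def2-SVP, 50.2 kcal/mol at B3LYP/6-31G(d), 54.9 kcal/mol at M06-2X/6-31G(d), 49.8 kcal/mol at M06-2X/def2-TZVP and 50.4 kcal/mol at ωB97M-V/def2-TZVP.

I take the shifts one at a time. In electronic energy in the gas phase, the change from B3LYP-D3(BJ)/def2-SVP to B3LYP/6-31G(d)//B3LYP-D3(BJ)/def2-SVP raises the barrier, counted from the reactant at its lowest located minimum, by 1.6 kcal/mol. Next, in electronic energy in the gas phase, the change from B3LYP-D3(BJ)/def2-SVP to M06-2X/6-31G(d)//B3LYP-D3(BJ)/def2-SVP raises the barrier, counted from the reactant at its lowest located minimum, by 6.3 kcal/mol. And in electronic energy in the gas phase, the change from B3LYP-D3(BJ)/def2-SVP to M06-2X/def2-TZVP//B3LYP-D3(BJ)/def2-SVP raises the barrier, counted from the reactant at its lowest located minimum, by 1.2 kcal/mol.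

The surroundings come last. Going from the gas phase to a conductor-like polarizable continuum model of acetonitrile at B3LYP-D3(BJ)/def2-SVP, in electronic energy, lowers the barrier, counted from the reactant at its lowest located minimum, by 5.9 kcal/mol. Then going from the gas phase to the SMD (solvation model based on density) continuum model of acetonitrile at B3LYP-D3(BJ)/def2-SVP, in electronic energy, lowers the barrier, counted from the reactant at its lowest located minimum, by 5.2 kcal/mol. For the other solvent, going from the gas phase to a conductor-like polarizable continuum model of toluene at B3LYP-D3(BJ)/def2-SVP, in electronic energy, lowers the barrier, counted from the reactant at its lowest located minimum, by 3.1 kcal/mol. Its second model adds this: going from the gas phase to the SMD (solvation model based on density) continuum model of toluene at B3LYP-D3(BJ)/def2-SVP, in electronic energy, lowers the barrier, counted from the reactant at its lowest located minimum, by 2.1 kcal/mol.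

Where does the step lead? The path ends at a 28.2 kcal/mol reaction energy in electronic energy between the minima at the two ends of the path at ωB97M-V/def2-TZVP//B3LYP-D3(BJ)/def2-SVP in the gas phase. The geometry's method has a 26.0 kcal/mol reaction energy in electronic energy between the minima at the two ends of the path at B3LYP-D3(BJ)/def2-SVP in the gas phase. I also note a 31.9 kcal/mol reaction energy in electronic energy between the separate, relaxed molecules of the two sides at ωB97M-V/def2-TZVP//B3LYP-D3(BJ)/def2-SVP in the gas phase.

The blind forecast of 23.0 kcal/mol for the reaction energy in electronic energy between the separate, relaxed molecules of the two sides at ωB97M-V/def2-TZVP//B3LYP-D3(BJ)/def2-SVP in the gas phase lies 8.9 kcal/mol under the calculated value.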